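`NC(=O)[CH2:11]/[CH:5]=[CH:6]\[CH:4]=[CH:10]/[CH:7]=[CH2:1]>>NC(=O)/[CH:11]=[CH:5]/[CH:6]=[CH:4]\[CH:10]=[CH:7]/[CH3:1]`

`c1ccc([CH2:11]/[CH:5]=[CH:6]\[CH:4]=[CH:10]/[CH:7]=[CH2:1])nc1>>c1ccc(/[CH:11]=[CH:5]/[CH:6]=[CH:4]\[CH:10]=[CH:7]/[CH3:1])nc1`

Taken from left to right as drawn, the one reaction is a [1,7]-sigmatropic hydrogen shift and so is the other.

One group separates the two reactions: C11 carries a carbamoyl group in the carbamoyl member and a 2-pyridyl group in the 2-pyridyl member. On the left-hand side of each reaction stands an open chain of seven carbons in the sequence C11, C5, C6, C4, C10, C7, C1, with a methylene end at C1 and with H11 on C11. On the right-hand side, the chain ends at C1 in a methyl group that includes H11. For both members, H11-C1 forms and H11-C11 breaks. C11-C5, C6-C4 and C10-C7 each rises to a double bond. C5-C6, C4-C10 and C7-C1 each drops to a single bond. The varied group stands directly on C11, one of the atoms whose bonds change. On the left-hand side, C11 is a saturated carbon bearing the group and H11; on the right-hand side, it is a double-bond carbon bearing the group. The atom of the group bound to C11 is the carbonyl carbon in the carbamoyl member and the ring carbon next to nitrogen in the 2-pyridyl member. C1 lies at the opposite end of the chain from the group.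

In the solvent model no structure is relaxed again: reactants and products stand as optimised in the gas phase; lower means further towards the negative; at 1.0 kcal/mol or less apart, two reaction energies are too close to call; the reaction energies compared are electronic ones, from the single level B3LYP-D3(BJ)/def2-SVP; a reaction energy is, for both members, the difference between the reactant and the product, each at its lowest located minimum, left-hand side subtracted from right-hand side.

In the gas phase the carbamoyl member shows a reaction energy of -5.1 kcal/mol, the 2-pyridyl member one of -8.6 kcal/mol, so that the 2-pyridyl member lies 3.5 kcal/mol lower.

For the reaction energy in a conductor-like polarizable continuum model of toluene the calculation returns -5.6 kcal/mol for the carbamoyl member and -8.6 kcal/mol for the 2-pyridyl member; the two differ by 3.0 kcal/mol, with the 2-pyridyl member the lower.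

The difference, the 2-pyridyl member's reaction energy less the carbamoyl member's, is what a formal exchange would cost or give: the 2-pyridyl member's reaction forwards together with the carbamoyl member's backwards.

Between the gas phase and the conductor-like model of toluene the shifts in reaction energy are -0.5 kcal/mol for the carbamoyl member, 0.0 kcal/mol for the 2-pyridyl member; with its sign, the difference is -3.5 kcal/mol before and -3.0 kcal/mol after the change, 0.5 kcal/mol apart.

For this class the count runs over 140 pairs, which draw on 63 reactions: the median sizes are 0.1 kcal/mol for the shift of a reaction energy and 0.1 kcal/mol for the change of a difference; in eight pairs out of ten the change stays at 0.3 kcal/mol or less; a lower member is named in the gas phase in 90 pairs; in the conductor-like model of toluene that member stays lower in 88, gives way in none, and the call is too close in 2; this pair was itself counted.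

If a further pair from the class is to be judged, estimate the difference in the conductor-like model of toluene by the one in the gas phase; eight times out of ten the two lie within 0.3 kcal/mol; in 88 of the 90 ranked pairs the lower member stays the same; here the difference is no steadier than a single reaction energy, whose median shift is 0.1 kcal/mol against 0.1 kcal/mol; whether the continuum model is right in itself, these counts do not say.

For this pair the rule is off by 0.5 kcal/mol, a miss outside the 0.3 kcal/mol that covers eight pairs in ten; and the 2-pyridyl member keeps the lower reaction energy from the gas phase to the conductor-like model of toluene.

How often such an estimate holds was counted on some computed cases of the class; for further cases it may hold less often.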